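In the labelled reactant `CS[C@H]1[C@@H](C)[C@@H:3]2[C:4](=O)[O:8][C@H:2]1[CH:9]=[CH:1]2`, C3 carries the carbonyl carbon C4, and O8 links C4 to C2. The ring carbon next to C2 bears a methylthio group, and the ring carbon next to C3 bears a methyl group. C1 and C9 share the double bond of the ring, with C1 attached to C3 and C9 attached to C2. The step as drawn is `CS[C@H]1[C@@H](C)[C@@H:3]2[C:4](=O)[O:8][C@H:2]1[CH:9]=[CH:1]2>>O=[C:4]=[O:8].CS[C@H]1[C@@H](C)[CH:3]=[CH:1][CH:9]=[CH:2]1`. The step drawn here, read from left to right, is a retro-Diels-Alder loss of carbon dioxide from the bicyclic adduct of a 2-pyrone and an alkene. Reading the two sides against each other, C3-C4 breaks and C2-O8 breaks, and the carbon dioxide on the right holds C4 and O8. C3-C1 rises to a double bond, C9-C2 rises to a double bond, C4-O8 rises to a double bond, and C1-C9 drops to a single bond. The methylthio and methyl groups stay on their carbons on both sides.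

From these structures the forecaster reasoned that the reverse of a cycloaddition would run over a single transition state in one stage without an intermediate. It expected C2-O8 to stretch first as the weaker and more polar of the two bonds, with C2 stabilised by the neighbouring C1-C9 alkene. It expected C3-C4 to lag. The forecaster reasoned that two sigma bonds would have to stretch before the new pi bonds could compensate. The forecaster judged that the methyl and methylthio groups would lower the barrier only slightly. It thought that gains on the product side would offset this cost, and it expected a transition state roughly midway along the path.

In the discussion that now follows, energies are given in electronic energy at B3LYP-D3(BJ)/def2-SVP in the gas phase and a barrier is counted from the minimum at the reactant end of the path, unless something else is named. Likewise, bond orders are Wiberg bond orders in the IAO basis. The bonds to watch along the path are C2-O8 and C3-C4: 24% into the stretch of the path in which the bonds change, the electronic energy at B3LYP-D3(BJ)/def2-SVP in the gas phase stands at 21.9 kcal/mol above the minimum at the reactant end of the path; C3-C4 is 1.57 Å long (bond order 0.87), C2-O8 is 1.91 Å long (0.60). Where does the transition state lie? The transition state comes at 52% of the stretch of the path in which the bonds change. On its position: the blind forecast that the transition state would be central holds: early or late is judged here by the bond orders: on average the two breaking bonds have come 54% of their way at the transition state (early under 40%, late over 60%), which makes it central; the place on the way, in per cent of the stretch, is a second measure. How high does it stand? The calculation gives a 37.3 kcal/mol barrier at ωB97M-V/def2-TZVP//B3LYP-D3(BJ)/def2-SVP in the gas phase, in electronic energy, above the minimum at the reactant end of the path. Beside this value stands a 30.2 kcal/mol barrier at B3LYP-D3(BJ)/def2-SVP in the gas phase, in electronic energy, above the minimum at the reactant end of the path. The blind forecast of 32.0 kcal/mol for the barrier in electronic energy above the minimum at the reactant end of the path at B3LYP-D3(BJ)/def2-SVP in the gas phase was 1.8 kcal/mol too high, which counts as a hit.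

Do C2-O8 and C3-C4 change in one motion or one after the other? The blind forecast that C2-O8 would change before C3-C4 along the path holds: along the path C3-C4 lags behind C2-O8. In the computed profile, C2-O8 is half changed at 37% of the stretch of the path in which the bonds change, and C3-C4 is half changed at 61% of that stretch. Concerning the profile as a whole, the blind forecast that the path would run in one stage holds: the path runs in one stage.

Past the saddle point, C3-C4 and C2-O8 are the bonds to read again: 76% into the stretch of the path in which the bonds change, the electronic energy at B3LYP-D3(BJ)/def2-SVP in the gas phase stands at 23.0 kcal/mol above the minimum at the reactant end of the path; C3-C4 is 2.06 Å long (bond order 0.27), C2-O8 is 2.39 Å long (0.07). From the point at 76% of that stretch the energy has 35.5 kcal/mol yet to fall to the minimum at the product end of the path. The step shows a -12.5 kcal/mol reaction energy at B3LYP-D3(BJ)/def2-SVP in the gas phase, in electronic energy, between the minima at the two ends of the path.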